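`C[N+:6](=[CH2:4])[N-:8]C(=O)c1ccccc1.FC(F)[C:7]#[CH:1]>>C[N:6]1[CH2:4][CH:1]=[C:7](C(F)F)[N:8]1C(=O)c1ccccc1`

`C[N+:6](=[CH2:4])[N-:8]C(=O)c1ccccc1.N#CC[C:7]#[CH:1]>>C[N:6]1[CH2:4][CH:1]=[C:7](CC#N)[N:8]1C(=O)c1ccccc1`

One class holds both reactions shown: taken from left to right as drawn, either one is a 1,3-dipolar cycloaddition of an azomethine imine to an alkyne.

Only one group is swapped between these two drawings: the difluoromethyl member carries a difluoromethyl group on C7 of the alkyne, and the cyanomethyl member carries a cyanomethyl group there. On the left-hand side of each reaction stand two separate molecules. One is the same in both members: the azomethine imine, with its methylene end C4 double-bonded to N6, a methyl group on N6, and N6 bonded to N8, which bears the benzoyl group. N6 has the formal positive charge and N8 the formal negative charge. The other is a terminal alkyne, with C1 triple-bonded to C7 and a hydrogen on C1. On the right-hand side of each reaction stands one neutral molecule with a five-membered ring. Two bonds form: C4-C1 and N8-C7. C4-N6 drops to a single bond, and C1-C7, triple on the left, is a double bond on the right. The formal charges on N6 and N8 are gone. The ring runs N6, C4, C1, C7, N8 and back to N6. The changed group is on C7 on both sides, and C7 is an atom whose bonds change: on the right it is a ring carbon, bonded to N8 and double-bonded to C1. In the difluoromethyl member the group's carbon, with its two fluorines, is bonded directly to C7. In the cyanomethyl member a methylene carbon is bonded to C7, and the cyano carbon is attached to that methylene carbon, two bonds from C7.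

For both members the reaction energy is taken between the separate, relaxed molecules of the two sides, right-hand side less left-hand side; the four reaction energies are electronic energies, computed at B3LYP-D3(BJ)/def2-SVP; reactants and products keep their gas-phase structures, and the solvent model is applied to these in a single-point calculation; which member has the lower, that is the more negative, reaction energy is said only for differences above 1.0 kcal/mol.

Taken in the gas phase, the reaction energy is -65.5 kcal/mol in the difluoromethyl member's case and -64.9 kcal/mol in the cyanomethyl member's; with a difference of 0.6 kcal/mol no lower member is named.

The difluoromethyl member's reaction energy in a conductor-like polarizable continuum model of acetonitrile amounts to -60.0 kcal/mol, the cyanomethyl member's to -58.3 kcal/mol; the difluoromethyl member's reaction energy is the lower of the two, by 1.7 kcal/mol.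

Run the cyanomethyl member's reaction forwards and the difluoromethyl member's backwards, on paper: the energy of that exchange is the cyanomethyl member's reaction energy less the difluoromethyl member's.

The difluoromethyl member's reaction energy shifts by +5.5 kcal/mol between the gas phase and the conductor-like model of acetonitrile; the cyanomethyl member's shifts by +6.6 kcal/mol: the difference goes from +0.6 kcal/mol to +1.7 kcal/mol, a change of 1.1 kcal/mol.

The count for this class covers 263 pairs built from 257 reactions: a pair's difference changes by a median of 0.6 kcal/mol, against 5.7 kcal/mol for a reaction energy alone, both as sizes; in eight pairs out of ten the change is 1.3 kcal/mol or less; for the 197 pairs that can be ranked in the gas phase, the ranking in the conductor-like model of acetonitrile is the same in 179, reversed in none and too close to call in 18; this pair is one of the pairs counted for the class.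

If a further pair from the class is to be judged, the difference in the gas phase is kept as the estimate in the conductor-like model of acetonitrile, with 1.3 kcal/mol either way covering eight cases out of ten; of the 197 ranked pairs the ranking survives in 179; one reaction energy alone shifts by 5.7 kcal/mol in the median, at least double the 0.6 kcal/mol of a difference; agreement between the two settings is counted; the accuracy of the continuum model is a separate matter.

This pair: a change of 1.1 kcal/mol in the difference, within the 1.3 kcal/mol that covers eight pairs in ten; the call is too close in the gas phase; in the conductor-like model of acetonitrile the lower reaction energy belongs to the difluoromethyl member.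

How often such an estimate holds was counted on some computed cases of the class; for further cases it may hold less often.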